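What does the step `COc1cccc([C:4]#[N+:5][O-:9])c1.C[C:8]#[CH:1]>>COc1cccc(-[c:4]2[n:5][o:9][cH:1][c:8]2C)c1` build from its two molecules, and what margin belongs on a computed figure for a further step of its class?

In `COc1cccc([C:4]#[N+:5][O-:9])c1`, C4 bears a phenyl ring with a methoxy group in the meta position, C4 is triply bonded to N5, and N5 bears O9, with a formal positive charge on N5 and a formal negative charge on O9. In `C[C:8]#[CH:1]`, which is propyne, C8 bears a methyl group, C1 bears a hydrogen, and a triple bond joins C8 to C1. The step drawn here, read from left to right, is a 1,3-dipolar cycloaddition of a nitrile oxide to an alkyne.

The product side holds one molecule, `COc1cccc(-[c:4]2[n:5][o:9][cH:1][c:8]2C)c1`, an isoxazole whose five ring atoms run C4, N5, O9, C1, C8. Two bonds are new: C4-C8 joins the nitrile oxide carbon to the methyl-bearing alkyne carbon, and O9-C1 joins the oxygen to the hydrogen-bearing alkyne carbon. The formal charges on N5 and O9 are gone. No drawn bond is lost outright. In a Kekulé drawing of the ring, C4-N5 is a double bond where the left side has a triple bond, and C8-C1 is likewise double where the left side has a triple bond. The phenyl ring on C4 and the methyl group on C8 stand on neighbouring ring carbons.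

By reaction energy is meant the difference between the separate, relaxed molecules of the two sides; the comparison is of electronic energies in the gas phase; the geometries come from B3LYP-D3(BJ)/def2-SVP and stay the same at both levels. From B3LYP-D3(BJ)/def2-SVP to ωB97M-V/def2-TZVP this step's reaction energy goes from -78.1 kcal/mol to -81.3 kcal/mol; the shift is -3.2 kcal/mol. For this class (231 counted steps), the same change of level shifts the reaction energy by -3.5 kcal/mol in the median, by -4.5 kcal/mol to -2.6 kcal/mol in eight of ten; this step is among those counted and lies inside that span. Given a further step of the class, the reaction energy at ωB97M-V/def2-TZVP is estimated as the one at B3LYP-D3(BJ)/def2-SVP less 3.5 kcal/mol, usually to within 1.0 kcal/mol (how far the span above reaches from its median); the margin is on the shift between the two levels alone, not on how accurate either level is. Applied to this step, the rule turns -78.1 kcal/mol into -81.6 kcal/mol (less 3.5 kcal/mol), where ωB97M-V/def2-TZVP gives -81.3 kcal/mol; 0.3 kcal/mol apart, inside the margin.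

How often such an estimate holds was counted on some computed cases of the class; for further cases it may hold less often.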